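Let us begin with what the forecaster had in hand: the two structures, the list of bonds that change, the method of the calculation and the medium. What did it lack? Every result: it had no energy, no distance, no bond order and no charge. You start from the same drawing: `C[SiH:6](C)[C@H:9]1[CH:7]=[CH:3][CH:1]=[C:5]1c1ccccc1>>C[SiH:6](C)[C@@H:7]1[CH:9]=[C:5](c2ccccc2)[CH:1]=[CH:3]1`.

Read the left side with me. The ring has five carbons: C9, C7, C3, C1 and C5. C9 is the saturated one, and it carries Si6, a silicon with two methyl groups and a hydrogen. C7-C3 and C1-C5 are drawn double, and C5 bears the phenyl group. Now read the right side. Si6 stands on C7, which is now the saturated carbon, and the phenyl group is still on C5. Which bonds change? Si6-C7 forms and Si6-C9 breaks. Around the ring, C9-C5 and C3-C1 rise to double bonds, while C7-C3 and C1-C5 drop to single bonds. The step drawn here, read from left to right, is a [1,5]-sigmatropic shift of a silyl group around a cyclopentadiene ring.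

What can you reason from that drawing alone? The forecaster reasoned that the silicon would stay attached to the ring. It pictured the silicon passing over the ring edge between C9 and C7 while bound to both carbons at once. The forecaster thought that silicon would tolerate this bridging comfortably because of its size and polarizability. It expected an easy shift. The forecaster argued that the phenyl group would stay conjugated with the diene on both sides of the step. It concluded that the two sides should lie close in energy. The forecaster inferred that the transition state should be close to symmetric and central on the path. It expected both silicon-carbon bonds to be stretched beyond a normal single bond and to have nearly equal lengths. The forecaster also expected phenyl conjugation to trim the barrier slightly.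

Now leave the reasoning and turn to the calculation. How high is the climb? What follows is electronic energy at ωB97X-D/def2-SVP on geometries from B3LYP-D3(BJ)/def2-SVP in the gas phase wherever nothing else is named, with each barrier counted from the reactant at its lowest located minimum. For this shift the computed profile has a barrier of 15.0 kcal/mol in electronic energy above the reactant at its lowest located minimum at ωB97X-D/def2-SVP//B3LYP-D3(BJ)/def2-SVP in the gas phase. The blind forecast of 14.0 kcal/mol for the barrier in electronic energy above the reactant at its lowest located minimum at ωB97X-D/def2-SVP//B3LYP-D3(BJ)/def2-SVP in the gas phase was 1.0 kcal/mol too low, which counts as a hit.

What does the saddle point itself look like? The optimised structure has a single imaginary frequency of 306i cm-1. Follow the bond that is going away. The path opens with an Si6-C9 distance of 1.94 Å at the reactant end of the path, and the saddle point has an Si6-C9 distance of 2.18 Å at the transition state. The forecast of 2.28 Å for Si6-C9 was 0.10 Å too long, which counts as a hit.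

Now take the bond that is coming in. The path closes with an Si6-C7 distance of 1.93 Å at the product end of the path, and the saddle point has an Si6-C7 distance of 2.18 Å at the transition state. The forecast of 2.30 Å for Si6-C7 was 0.12 Å too long, which counts as a hit.

And the motion across the saddle? You can read it from the mode: Si6-C7 makes up 56% of the stretching of the two forming and breaking bonds in the imaginary mode, while Si6-C9 makes up 44% of the stretching of the two forming and breaking bonds in the imaginary mode.

How far have the bonds come? You need a measure for that question. By bond order is meant the Wiberg bond order in the IAO basis, by charge the IAO charge, at B3LYP-D3(BJ)/def2-SVP. Around the ring, you find a C9-C5 bond order of 1.30 at the transition state and a C3-C1 bond order of 1.46. The other pair of ring bonds comes with a C7-C3 bond order of 1.33 and a C1-C5 bond order of 1.38.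

What about the charges? Set each one beside its value in the reactant. Silicon has a charge of 0.97 e on Si6 at the reactant end of the path and then a charge of 0.99 e on Si6 at the transition state. The carbon that gives up the silicon has a charge of -0.36 e on C9 at the reactant end of the path and then a charge of -0.24 e on C9 at the transition state. The carbon that receives it has a charge of -0.16 e on C7 at the reactant end of the path and then a charge of -0.24 e on C7 at the transition state.

Back to the two bonds at silicon. The saddle point has an Si6-C7 bond order of 0.40 and an Si6-C9 bond order of 0.39. Put as progress, Si6-C7 has made 50% of its change in bond order, and Si6-C9 has made 51% of its change in bond order. On average the two forming and breaking bonds stand at 51% of their change in bond order. The pair also has a synchronicity of 0.99 at the transition state. At the transition state, Si6-C9 and Si6-C7 are about equally far along.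

Where on the path does the saddle point stand? The blind forecast that the transition state would be central holds: this is a central transition state.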